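Question: what does the step `CC(C)[C:3]1=[CH:1][C@H:2](C)[N:8]=[N:9][CH2:7]1>>CC(C)[C:3](/[CH:1]=[CH:2]/C)=[CH2:7].[N:9]#[N:8]` do to its bonds, and where does it stand among the steps of its class? C2 carries a methyl group and one hydrogen, is drawn as a stereocentre, and is bonded to C1 and N8. C7 is a ring methylene, bonded to N9 and C3. C3 carries an isopropyl group and is doubly bonded to C1, which bears one hydrogen. As drawn, from left to right, this step is a retro-Diels-Alder loss of dinitrogen from a 3,6-dihydropyridazine to a diene. On the left stands one molecule, `CC(C)[C:3]1=[CH:1][C@H:2](C)[N:8]=[N:9][CH2:7]1`, a six-membered ring with two adjacent nitrogen atoms. On the right stand two molecules, the open-chain diene `[CH2:7]=[C:3](/[CH:1]=[CH:2]/C)C(C)C` and dinitrogen `[N:9]#[N:8]`. Two bonds break, C2-N8 and C7-N9, and the two nitrogen atoms leave the carbon skeleton as one molecule. N9-N8, drawn double in the ring, rises to a triple bond. C2-C1 rises to a double bond, drawn trans in the diene, and C2 is no longer a stereocentre. C3-C7 rises to a double bond, which makes C7 a methylene end. C1-C3 drops to a single bond and links the two new double bonds. The geometries come from B3LYP-D3(BJ)/def2-SVP and stay the same at both levels; each reaction energy is taken between the separate, relaxed molecules of the two sides; electronic energies in the gas phase are used throughout. For this step the calculation gives a reaction energy of -34.3 kcal/mol at B3LYP/def2-SVP and of -30.3 kcal/mol at B3LYP-D3(BJ)/def2-SVP, a shift of +4.0 kcal/mol. Within the class, over 345 counted steps, the same change of level shifts the reaction energy by +3.9 kcal/mol in the median, by +3.3 kcal/mol to +5.6 kcal/mol in eight of ten; among those counted, this step lies inside that span. For a further step of this class, the class's rule gives that step's reaction energy at B3LYP-D3(BJ)/def2-SVP as the one at B3LYP/def2-SVP plus 3.9 kcal/mol, give or take 1.7 kcal/mol, as far as that span reaches from the median; it is the shift's spread that the margin measures: how near either level comes to the true value is another matter. For this step the rule yields -34.3 kcal/mol plus 3.9 kcal/mol, that is -30.4 kcal/mol; the calculation at B3LYP-D3(BJ)/def2-SVP has -30.3 kcal/mol; the difference, 0.1 kcal/mol, is inside the margin.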